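The bonds to be made and broken stand in `CCC[CH2:9][OH:8].Clc1cccc([N:2]=[CH2:3])c1>>CCC[CH:9]=[O:8].Clc1cccc([NH:2][CH3:3])c1`: H9-C3 and H8-N2 form, H9-C9 and O8-H8 break. The step drawn here, read from left to right, is an uncatalysed transfer of two hydrogens from an alcohol to an imine. The alcohol `CCC[CH2:9][OH:8]` gives up two hydrogens: H9 leaves carbon C9, and H8 leaves oxygen O8. The imine `[CH2:3]=[N:2]c1cccc(Cl)c1` receives them: H9 arrives on carbon C3, and H8 arrives on nitrogen N2. One hydrogen therefore travels from carbon to carbon, the other from oxygen to nitrogen. In the drawn structures, C9-O8 rises to a double bond and C3-N2 drops to a single bond. The propyl chain on C9 stays in place, and so does the chlorinated benzene ring on N2; neither group changes a bond in the drawn reaction.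

What does the climb to the saddle point of this transfer cost? The answer is a number only once its terms are fixed. Does it stay put when the same geometries are taken to other levels of theory? What does a change of medium do to it? Unless the sentence names something else, read every energy as electronic energy at ωB97M-V/def2-TZVP on geometries from B3LYP-D3(BJ)/def2-SVP in the gas phase and every barrier as measured from the separated molecules. For this saddle point, the calculation arrives at a barrier of 25.4 kcal/mol at ωB97M-V/def2-TZVP//B3LYP-D3(BJ)/def2-SVP in the gas phase, in electronic energy, above the separated molecules.

The next comparison keeps the geometries fixed and varies the level of theory. Set side by side, the barrier in electronic energy above the separated molecules in the gas phase, always with the saddle point and the minima on both sides as optimised at B3LYP-D3(BJ)/def2-SVP, comes to 14.4 kcal/mol at B3LYP-D3(BJ)/def2-SVP, 24.4 kcal/mol at B3LYP/6-31G(d), 22.6 kcal/mol at M06-2X/6-31G(d), 23.2 kcal/mol at ωB97X-D/def2-TZVP and 25.4 kcal/mol at ωB97M-V/def2-TZVP. The level that supplied the geometries now serves as the reference for three shifts. The first concerns a hybrid functional with a small basis set: with B3LYP-D3(BJ)/def2-SVP as the reference, B3LYP/6-31G(d)//B3LYP-D3(BJ)/def2-SVP gives a barrier, counted from the separated molecules, that is 10.0 kcal/mol higher, in electronic energy in the gas phase (this shift includes the effect of dropping the dispersion correction). In the same comparison, with B3LYP-D3(BJ)/def2-SVP as the reference, M06-2X/6-31G(d)//B3LYP-D3(BJ)/def2-SVP gives a barrier, counted from the separated molecules, that is 8.2 kcal/mol higher, in electronic energy in the gas phase. Likewise, with B3LYP-D3(BJ)/def2-SVP as the reference, ωB97X-D/def2-TZVP//B3LYP-D3(BJ)/def2-SVP gives a barrier, counted from the separated molecules, that is 8.8 kcal/mol higher, in electronic energy in the gas phase.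

The medium comes next, with two continuum models applied to each of two solvents. For the first solvent, at B3LYP-D3(BJ)/def2-SVP, in electronic energy, a conductor-like polarizable continuum model of acetonitrile in place of the gas phase raises the barrier, counted from the separated molecules, by 1.8 kcal/mol. With the other model of that solvent, at B3LYP-D3(BJ)/def2-SVP, in electronic energy, the SMD (solvation model based on density) continuum model of acetonitrile in place of the gas phase raises the barrier, counted from the separated molecules, by 1.1 kcal/mol. For the second solvent, at B3LYP-D3(BJ)/def2-SVP, in electronic energy, a conductor-like polarizable continuum model of toluene in place of the gas phase raises the barrier, counted from the separated molecules, by 1.1 kcal/mol. The remaining calculation completes the set: at B3LYP-D3(BJ)/def2-SVP, in electronic energy, the SMD (solvation model based on density) continuum model of toluene in place of the gas phase moves the barrier, counted from the separated molecules, by 0.8 kcal/mol: the two values count as about the same.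

Beyond the saddle point, the path leads to `CCCC=O` and `CNc1cccc(Cl)c1`. The step has a reaction energy of -14.0 kcal/mol at B3LYP-D3(BJ)/def2-SVP in the gas phase, in electronic energy, between the minima at the two ends of the path. It also has a reaction energy of -13.3 kcal/mol at ωB97M-V/def2-TZVP//B3LYP-D3(BJ)/def2-SVP in the gas phase, in electronic energy, between the minima at the two ends of the path.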